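`C/[CH:5]=[CH:2]/N.[H]/[N:1]=[CH:3]\N`

Bonds to make: C5-C3 and C2-N1, in `C/[CH:5]=[CH:2]/N.[H]/[N:1]=[CH:3]\N>>C[CH:5]1[CH:3](N)[NH:1][CH:2]1N`. A carbon-carbon bond forms, a carbon-nitrogen bond forms, a carbon-carbon double bond becomes a single bond and a carbon-nitrogen double bond becomes a single bond: this step and the other members of its class, steps that start from two molecules, taken from a public data set and computed anew, share this pattern of bonds. Of a structure only the changing bonds, and which of them have an atom in common, decide on membership; 10 non-hydrogen atoms is the largest member's size.

One molecule is an enamine with three carbons, and its double bond joins C5 and C2. C5 bears a methyl group and one hydrogen; C2 bears an amino group and one hydrogen. As drawn, the methyl group and the amino group stand trans across C2-C5. The other molecule is formamidine, with a double bond between N1 and C3. N1 bears one hydrogen. C3 bears an amino group and one hydrogen, and the drawing puts that amino group cis to the hydrogen on N1 across C3-N1. Both molecules are neutral as drawn.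

The methyl-bearing carbon C5 bonds to the amidine carbon C3, and the amino-bearing carbon C2 bonds to N1. C2-C5 drops to a single bond, and C3-N1 drops to a single bond. The product is an azetidine, a four-membered ring closed by the two new bonds. In it C5 bears the methyl group and a hydrogen, C2 and C3 each bear an amino group and a hydrogen, and N1 is the ring nitrogen with its hydrogen.

The two barriers told here count from the separated molecules; in this class two molecules meet at the saddle point; all at B3LYP-D3(BJ)/def2-SVP, geometries and harmonic frequencies too, as ideal gases at 298.15 K and 1 atm each. A free energy of activation holds more than the electronic barrier: the changes in zero-point energy and thermal enthalpy, and the entropy change times minus the temperature. For this step the calculation gives 49.7 kcal/mol in electronic energy and 62.8 kcal/mol in free energy: its correction is +13.1 kcal/mol. Taken alone the entropy term amounts to +13.1 kcal/mol; joining two freely moving molecules into one unit at the saddle point trades translation and rotation for vibration. +13.4 kcal/mol is the median correction over 82 of the class's steps, and +12.1 kcal/mol to +14.4 kcal/mol holds four in five of them; the step told here lies inside that range. An estimate for a further step of the class: its electronic barrier and 13.4 kcal/mol on top, give or take 1.3 kcal/mol; at least four counted steps in five bear that out. Here: 63.1 kcal/mol by the sum, 62.8 kcal/mol by the calculation: 0.3 kcal/mol apart, inside the margin.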